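Look at the trifluoromethyl member as drawn: `O=[C:10]1[C@@H:2]2[C:3](C(F)(F)F)=[CH:11][C@H:1]([O:5]1)[CH:4]=[C:7]2C(F)(F)F`. What sits on the reacting atoms? C2 carries the carbonyl carbon C10, C1 carries the ring oxygen O5, and each of these two bridgeheads bears a hydrogen. Next door to C2 stand C3 and C7, and each of those holds a trifluoromethyl group. Now compare the methyl member: `C[C:3]1=[CH:11][C@@H:1]2[O:5][C:10](=O)[C@H:2]1[C:7](C(F)(F)F)=[CH:4]2`. C7 still holds its trifluoromethyl group, and C3 holds a methyl group. The one change therefore sits on C3, next to C2, one end of a breaking bond. C11 stands between C3 and C1.

Here is the step as drawn: `O=[C:10]1[C@@H:2]2[C:3](C(F)(F)F)=[CH:11][C@H:1]([O:5]1)[CH:4]=[C:7]2C(F)(F)F>>O=[C:10]=[O:5].FC(F)(F)[c:3]1[cH:2][c:7](C(F)(F)F)[cH:4][cH:1][cH:11]1`. Both C2-C10 and C1-O5 break. Carbon dioxide leaves, and the six-membered carbocycle ends up as a benzene ring.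

What would you forecast from the structures alone? The forecaster reasoned that C1-O5 would be more advanced than C2-C10. That should leave partial positive charge spread over C1, C11 and C3. The forecaster expected a methyl group on C3 to support that charge. The forecaster argued that a trifluoromethyl group there would pull density away from that carbon. The forecaster concluded that the methyl member would have the lower barrier and that the effect would be small.

Unless something else is named, an energy here is an electronic energy at ωB97M-V/def2-TZVP on geometries from B3LYP-D3(BJ)/def2-SVP in the gas phase, and a barrier is counted from the minimum at the reactant end of the path. On the direction of the effect, the blind forecast that the methyl member would have the lower barrier holds: the barrier in electronic energy above the minimum at the reactant end of the path at ωB97M-V/def2-TZVP//B3LYP-D3(BJ)/def2-SVP in the gas phase for the trifluoromethyl member, 21.6 kcal/mol, is higher than that for the methyl member, 19.9 kcal/mol. The blind forecast of 1.5 kcal/mol for the gap by which the methyl member would lie below the other, both barriers taken in electronic energy above the minimum at the reactant end of the path at ωB97M-V/def2-TZVP//B3LYP-D3(BJ)/def2-SVP in the gas phase, came out 0.2 kcal/mol too small, which counts as a hit. Set side by side, the barrier in electronic energy above the minimum at the reactant end of the path at ωB97M-V/def2-TZVP//B3LYP-D3(BJ)/def2-SVP in the gas phase of the methyl member lies 1.7 kcal/mol below that of the trifluoromethyl member.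

What do the two transition states look like? The charges are IAO charges and the bond orders are of Wiberg's kind, in the IAO basis, at B3LYP-D3(BJ)/def2-SVP. Start with C2-C10, for C2 is the neighbour of C3. C2-C10 at the transition state of the trifluoromethyl member, 1.78 Å, is longer than that bond at the transition state of the methyl member, 1.74 Å. Next, take both breaking bonds in each member. The trifluoromethyl member shows 1.78 Å for C2-C10 and 1.92 Å for C1-O5 at the transition state of the trifluoromethyl member, and the methyl member shows 1.74 Å for C2-C10 and 1.94 Å for C1-O5 at the transition state of the methyl member. What about C1-O5 and the charges on the reacting atoms? The two members are about the same in the C1-O5 distance, the charge on C2, the charge on C1, the charge on O5 and the charge on C10, all at the transition state.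

Within each member, which bond has gone further? At the transition state of the trifluoromethyl member, C2-C10 is less advanced than C1-O5, and at the transition state of the methyl member, C1-O5 is further along than C2-C10. Where on the path does each saddle point stand? The transition state of the trifluoromethyl member is central, and the transition state of the methyl member is early.

And where does the step end? The reaction energy in electronic energy between the minima at the two ends of the path at ωB97M-V/def2-TZVP//B3LYP-D3(BJ)/def2-SVP in the gas phase for the trifluoromethyl member, -48.8 kcal/mol, is lower than that for the methyl member, -46.4 kcal/mol.

Finally, you can look at a second pair of barriers. The trifluoromethyl member has a 16.2 kcal/mol barrier in electronic energy above the minimum at the reactant end of the path at B3LYP-D3(BJ)/def2-SVP in the gas phase for the trifluoromethyl member. The methyl member has a 14.9 kcal/mol barrier in electronic energy above the minimum at the reactant end of the path at B3LYP-D3(BJ)/def2-SVP in the gas phase for the methyl member.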